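`CC[C:5](CC)([CH2:7]C(=O)C(F)(F)F)[S@@:9](C)=[O:6]>>CC[C:5](CC)=[CH:7]C(=O)C(F)(F)F.C[S:9][OH:6]`

`CC[C:5](CC)([CH2:7]C(C)=O)[S@:9](C)=[O:6]>>CC[C:5](CC)=[CH:7]C(C)=O.C[S:9][OH:6]`

One class holds both reactions shown: taken from left to right as drawn, either one is a sulfoxide syn elimination.

One group separates the two reactions: the group on C7 is a trifluoroacetyl group in the trifluoroacetyl member and an acetyl group in the acetyl member. The carbon beyond its carbonyl carbon bears three fluorine atoms in the trifluoroacetyl member and three hydrogen atoms in the acetyl member.

The left-hand side of each reaction is one molecule, a sulfoxide. Its quaternary carbon C5 bears two ethyl groups, the sulfur S9 and the methylene carbon C7; S9 bears a methyl group and the oxygen O6; C7 bears H7 and the changed group. The right-hand side of each reaction is two molecules. One is a ketone in which C5 and C7 are doubly bonded. The other is a small molecule with a methyl group on S9 and with O6 between S9 and H7.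

In both reactions the right-hand side has a new bond, H7-O6, and H7-C7 and C5-S9 are gone. C7-C5 rises to a double bond, and S9-O6 drops to a single bond.

On the left-hand side the changed group stands on C7, an atom whose bonds change, and its fluorine or hydrogen atoms are further off. On the right-hand side it stands on C7 at one end of the double bond, in the molecule that holds C5 and apart from the molecule that holds S9, O6 and H7.

The structures of reactants and products were optimised once, at B3LYP-D3(BJ)/def2-SVP, and their harmonic frequencies come from that level too; reaction energies are ranked with their signs, the more negative being the lower, and not ranked at 1.0 kcal/mol or less apart; for both members the reaction energy is taken between the separate, relaxed molecules of the two sides, right-hand side less left-hand side; the level B3LYP-D3(BJ)/def2-SVP and the gas phase are common to the four reaction energies; each free energy is that of ideal gases at 1 atm and 298.15 K; two product molecules have more free motion than the one reactant had, and only the free energy counts that gain of entropy.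

The trifluoroacetyl member has a reaction energy of 7.8 kcal/mol in electronic energy, the acetyl member one of 8.7 kcal/mol; the two differ by 0.9 kcal/mol: too close to call.

For the reaction energy in free energy the calculation returns -9.7 kcal/mol for the trifluoroacetyl member and -8.3 kcal/mol for the acetyl member: the trifluoroacetyl member is lower in reaction energy by 1.4 kcal/mol.

The difference, the acetyl member's reaction energy less the trifluoroacetyl member's, is itself a reaction energy: that of a formal exchange, the acetyl member's reaction run forwards and the trifluoroacetyl member's run backwards.

The step from electronic energy to free energy changes the reaction energy of the trifluoroacetyl member by -17.5 kcal/mol and that of the acetyl member by -17.0 kcal/mol; the difference reads +0.9 kcal/mol in electronic energy and +1.4 kcal/mol in free energy and so changes by 0.5 kcal/mol.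

In this class, where 80 pairs of 76 reactions are counted, the median sizes are 15.6 kcal/mol for the shift of a reaction energy and 0.8 kcal/mol for the change of a difference; in eight pairs out of ten the change stays at 1.4 kcal/mol or less; 46 pairs can be ranked in electronic energy, and in free energy the ranking is unchanged in 36, reversed in none and lost, as too close, in 10; the pairs counted for the class include this pair.

In the case of one more pair from this class, carry the difference in electronic energy over unchanged; eight times out of ten the difference in free energy lies within 1.4 kcal/mol of that; in 36 of the 46 ranked pairs the lower member stays the same; for a single reaction energy the median shift is 15.6 kcal/mol: at least twice a difference's 0.8 kcal/mol; agreement between the two settings is counted; the accuracy of the harmonic treatment is a separate matter.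

For this pair the rule is off by 0.5 kcal/mol, a miss within the 1.4 kcal/mol that covers eight pairs in ten; in electronic energy no lower member can be named, while in free energy the trifluoroacetyl member lies lower.

How often such an estimate holds was counted on some computed cases of the class; for further cases it may hold less often.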